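`CN(C)C(=O)[C@@H:1]([CH3:5])[N+:3](C)(C)[O-:2]`

Start with the bonds H5-O2, H5-C5 and C1-N3 in this reaction: `CN(C)C(=O)[C@@H:1]([CH3:5])[N+:3](C)(C)[O-:2]>>CN(C)C(=O)[CH:1]=[CH2:5].C[N:3](C)[OH:2]`. As drawn, from left to right, this step is a Cope elimination. Which molecule do you begin with? It is `[CH3:5][C@H:1](C(=O)N(C)C)[N+:3](C)(C)[O-:2]`, one neutral amine oxide carrying formal charges on two neighbouring atoms. N3 bears the positive charge and two methyl groups, and O2, bonded to N3 and to nothing else, bears the negative charge. What sits at C1? You find four different neighbours there: N3, one hydrogen, the carbonyl carbon of a dimethylamide group, and C5, so C1 is a stereocentre as drawn. C5 is a methyl carbon, and H5 is one of its three hydrogens. What has to happen to these atoms? H5-C5 breaks and H5-O2 forms, C1-N3 breaks, and C5-C1 rises to a double bond. You end with two separate molecules. One is `[CH2:5]=[CH:1]C(=O)N(C)C`, where C5 is now a methylene end and C1 bears the amide group and its one hydrogen at the other end of the new double bond. The other is `C[N:3](C)[OH:2]`, where the formal charges are gone and O2 bears the former H5 as a hydroxyl group on N3.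

In this class one molecule passes through the saddle point; level, geometries and harmonic frequencies: B3LYP-D3(BJ)/def2-SVP; an ideal gas, 298.15 K, 1 atm; barriers count from the reactant at its lowest located minimum. To the electronic barrier are added the changes in zero-point energy and thermal enthalpy and the entropy term, which is minus the temperature times the change in entropy. In free energy the barrier of this step reads 12.0 kcal/mol, in electronic energy 17.5 kcal/mol: they differ by the correction, -5.5 kcal/mol. -1.2 kcal/mol is the entropy term by itself: translation and nearly all rotation of the single molecule carry through to the saddle point unchanged. With 86 of the class's steps counted the median correction is -4.5 kcal/mol; four in five range from -5.5 kcal/mol to -3.5 kcal/mol; the step told here lies at the lower end of that range. The electronic barrier of a further step, lowered by 4.5 kcal/mol, estimates the barrier in free energy; the margin, 1.0 kcal/mol, was enough for at least four in five counted steps. Here: 17.5 kcal/mol less 4.5 kcal/mol leaves 13.0 kcal/mol, against 12.0 kcal/mol computed: 1.0 kcal/mol apart, inside the margin. On the same geometries the more reliable ωB97M-V/def2-TZVP gives this step an electronic barrier of 28.6 kcal/mol.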